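Which bonds change when this diazo compound meets this nitrile, and how high is the barrier?

The bonds change in a ring of five reacting atoms at the saddle point of this reaction: `C[C:7](C)=[N+:4]=[N-:1].COC(=O)[C:8]#[N:3]>>COC(=O)[C:8]1=[N:3][N:1]=[N:4][C:7]1(C)C`. The step drawn here, read from left to right, is a 1,3-dipolar cycloaddition of a diazo compound to a nitrile.

Going round that ring at the saddle point, the atoms run C7, N4, N1, N3, C8 and back to C7. Three of those five links are bonds already drawn in the reactants: C7-N4, N4-N1 and C8-N3. The two links C7-C8 and N1-N3 are absent from the reactants.

Take the diazo compound, `C[C:7](C)=[N+:4]=[N-:1]`. Its carbon C7 carries two methyl groups and no hydrogen, and a double bond joins it to N4. N4 bears the formal positive charge and is doubly bonded in turn to the terminal nitrogen N1, which bears the formal negative charge.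

The nitrile, `COC(=O)[C:8]#[N:3]`, is a methyl ester. Its carbonyl carbon is bonded directly to C8, the carbon of the cyano group. C8 is triply bonded to N3, a terminal nitrogen with no substituent.

Two bonds form. C7-C8 is a new bond, between the carbon with the two methyl groups and the carbon with the ester group. N1-N3 is a new bond between two nitrogens. As drawn, C7-N4 drops to a single bond, and C8-N3 drops from a triple to a double bond. Nothing breaks away, and no hydrogen moves.

The product, `COC(=O)[C:8]1=[N:3][N:1]=[N:4][C:7]1(C)C`, is a ring closed by C7-C8 and N1-N3. C7 now has four single bonds, two of them to its methyl groups, C8 bears the ester group and a double bond to N3, and N1 and N4 carry no formal charge.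

Both barriers count from the separated molecules, at B3LYP-D3(BJ)/def2-SVP in the gas phase, with geometries and harmonic frequencies of that level; in this class two molecules meet at the saddle point. The energy that vibrations keep at absolute zero, the zero-point energy, differs between starting point and saddle point: that difference is added. The barrier goes from 6.2 kcal/mol in electronic energy to 7.5 kcal/mol with zero-point energy: by +1.3 kcal/mol. 47 reactions counted for the class: a median correction of +1.4 kcal/mol, four in five between +0.9 kcal/mol and +1.8 kcal/mol. For a further reaction of the class: its electronic barrier plus 1.4 kcal/mol, margin 0.5 kcal/mol: enough in at least four of five counted reactions. Here: 7.6 kcal/mol by the sum, 7.5 kcal/mol by the calculation: 0.1 kcal/mol apart, inside the margin.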